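How much does the barrier for this tetrazole step depend on the level of theory you choose?

Good question, and it helps to begin with the drawing, before any energy. `C[c:5]1[n:9][n:4][n:2](-c2ccccc2-c2cccc(Cl)c2)[n:7]1>>C[C:5]#[N+:7][N-:2]c1ccccc1-c1cccc(Cl)c1.[N:9]#[N:4]` Walk round the five-membered ring on the left: C5, N9, N4, N2, N7, and back to C5. C5 carries a methyl group. N2 carries an aryl group, a benzene ring with a chlorophenyl group on the neighbouring ring carbon. N9, N4 and N7 carry no substituent at all.

Now compare the two sides. Two ring bonds have to break, C5-N9 and N2-N4. The pair N9 and N4 leaves as a small molecule of its own. C5, N7 and N2 stay behind as an open chain, with the methyl group at one end and the aryl group at the other. On the right, C5-N7 and N4-N9 are drawn as triple bonds, N7 has a positive formal charge and N2 a negative one.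

The step drawn here, read from left to right, is a loss of dinitrogen from a 2-substituted tetrazole to a nitrile imine.

A barrier always belongs to some level of theory, so we need to say where the structures come from. The saddle point and the minima on both sides were optimised at B3LYP-D3(BJ)/def2-SVP, and every other level here is a single point on those structures. Unless something else is named, an energy here is an electronic energy at B3LYP-D3(BJ)/def2-SVP in the gas phase and a barrier is counted from the reactant at its lowest located minimum. How far does the barrier shift at each other level, and in which direction? And what becomes of the reaction energy?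

Begin with the two levels that differ from the geometry's own in basis set. From B3LYP-D3(BJ)/def2-SVP to B3LYP-D3(BJ)/6-31G(d)//B3LYP-D3(BJ)/def2-SVP the barrier, counted from the reactant at its lowest located minimum, moves by 0.1 kcal/mol: the two values count as about the same; both barriers are in electronic energy in the gas phase. Next in that series, from B3LYP-D3(BJ)/def2-SVP to B3LYP-D3(BJ)/def2-TZVP//B3LYP-D3(BJ)/def2-SVP the barrier, counted from the reactant at its lowest located minimum, falls by 2.5 kcal/mol; both barriers are in electronic energy in the gas phase. Two levels remain, and each brings a different functional on the basis set just used. From B3LYP-D3(BJ)/def2-SVP to ωB97M-V/def2-TZVP//B3LYP-D3(BJ)/def2-SVP the barrier, counted from the reactant at its lowest located minimum, rises by 9.1 kcal/mol; both barriers are in electronic energy in the gas phase. For the last of them, from B3LYP-D3(BJ)/def2-SVP to ωB97X-D/def2-TZVP//B3LYP-D3(BJ)/def2-SVP the barrier, counted from the reactant at its lowest located minimum, rises by 8.8 kcal/mol; both barriers are in electronic energy in the gas phase.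

With the shifts in hand, we can write down the barriers themselves, in the same order of levels. With the saddle point and the minima on both sides kept as optimised at B3LYP-D3(BJ)/def2-SVP, the barrier in electronic energy above the reactant at its lowest located minimum in the gas phase comes to 37.4 kcal/mol at B3LYP-D3(BJ)/def2-SVP, 37.3 kcal/mol at B3LYP-D3(BJ)/6-31G(d), 34.9 kcal/mol at B3LYP-D3(BJ)/def2-TZVP, 46.5 kcal/mol at ωB97M-V/def2-TZVP and 46.2 kcal/mol at ωB97X-D/def2-TZVP.

Now turn to the right-hand side of the drawing, and take the levels in that order once more. The calculation arrives at a reaction energy of 18.2 kcal/mol at B3LYP-D3(BJ)/def2-SVP in the gas phase, in electronic energy, between the separate, relaxed molecules of the two sides. Next stands a reaction energy of 20.4 kcal/mol at B3LYP-D3(BJ)/6-31G(d)//B3LYP-D3(BJ)/def2-SVP in the gas phase, in electronic energy, between the separate, relaxed molecules of the two sides. Then comes a reaction energy of 12.6 kcal/mol at B3LYP-D3(BJ)/def2-TZVP//B3LYP-D3(BJ)/def2-SVP in the gas phase, in electronic energy, between the separate, relaxed molecules of the two sides. The fourth level yields a reaction energy of 20.2 kcal/mol at ωB97M-V/def2-TZVP//B3LYP-D3(BJ)/def2-SVP in the gas phase, in electronic energy, between the separate, relaxed molecules of the two sides. The series closes with a reaction energy of 19.7 kcal/mol at ωB97X-D/def2-TZVP//B3LYP-D3(BJ)/def2-SVP in the gas phase, in electronic energy, between the separate, relaxed molecules of the two sides.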